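Notes for later on this one. Start at the reactant end, with two separate molecules and every bond still as drawn. The whole reaction, labels on the reacting atoms, is `CCC[C:3]#[N+:4][S-:9].c1cc([C:8]#[CH:6])co1>>CCC[c:3]1[n:4][s:9][c:8](-c2ccoc2)[cH:6]1`. Left partner, `CCC[C:3]#[N+:4][S-:9]`: a propyl chain ends at C3, C3 is triple-bonded to N4, and N4 carries S9. N4 has the formal plus charge and S9 the formal minus charge. Right partner, `[CH:6]#[C:8]c1ccoc1`: an alkyne on a five-membered ring with one oxygen atom. In the alkyne, C8 is the carbon on that ring and C6 the terminal carbon, with its hydrogen.

As drawn, from left to right, this step is a 1,3-dipolar cycloaddition of a nitrile sulfide to an alkyne.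

Now compare the two ends of the drawing. C3 and C6 become neighbours, and so do S9 and C8: two bonds form, C3-C6 and S9-C8. The product `CCC[c:3]1[cH:6][c:8](-c2ccoc2)[s:9][n:4]1` has a new five-membered ring with one sulfur and one nitrogen atom, and it carries the propyl chain and the oxygen ring as substituents. The triple bonds C3-N4 and C6-C8 are both drawn as part of that new ring on the right. N4 stays bonded to S9, and C3 stays bonded to N4. The hydrogen stays on C6, the propyl chain on C3 and the oxygen ring on C8.

Two conventions before any numbers. The level is B3LYP-D3(BJ)/def2-SVP in the gas phase and the energies are given in electronic energy, unless something else is named; a barrier is counted from the complex of the two partners. Also, by bond order is meant the Wiberg bond order in the IAO basis.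

Watch the atom pairs C3 with C6 and S9 with C8: at 2% of the stretch of the path in which the bonds change the electronic energy at B3LYP-D3(BJ)/def2-SVP in the gas phase is 11.8 kcal/mol above the complex of the two partners, with C3-C6 at 2.55 Å (bond order 0.07), S9-C8 at 3.05 Å (0.06).

Where does the transition state lie? The transition state lies at 19% of the stretch of the path in which the bonds change. Judged by how far the bond changes have come, the transition state is early. How high is it? The climb comes out as a barrier of 15.1 kcal/mol in electronic energy above the complex of the two partners at B3LYP-D3(BJ)/def2-SVP in the gas phase. Beside it stands a barrier of 18.9 kcal/mol in electronic energy above the complex of the two partners at ωB97M-V/def2-TZVP//B3LYP-D3(BJ)/def2-SVP in the gas phase.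

In how many stages do the bonds change? Along the path the bonds change in one stage. How far along the stretch does each new bond reach its midpoint? C3-C6 is half changed at 37% of the stretch of the path in which the bonds change, and S9-C8 is half changed at 47% of that stretch.

Stay with C3, C6, S9 and C8 for the next stop: at 75% of the stretch of the path in which the bonds change the electronic energy at B3LYP-D3(BJ)/def2-SVP in the gas phase is 36.6 kcal/mol below the complex of the two partners, with C3-C6 at 1.49 Å (bond order 1.11), S9-C8 at 2.25 Å (0.88).

The point at 75% of that stretch is not the path's end: its energy stands 35.1 kcal/mol above the minimum at the product end of the path. The step as a whole has a -71.7 kcal/mol reaction energy in electronic energy between the minima at the two ends of the path at B3LYP-D3(BJ)/def2-SVP in the gas phase.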